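`[c:8]1([C:6]#N)ccc[cH:2][c:7]1-[n:5]1[c:9]([CH3:1])c(n[n:3]1)C(=O)Nc1nc2c(cc1)cccc2`

The part that moves is the N5-C7 bond, the single bond that holds a triazole ring on a benzene ring. Here is the whole molecule: `[c:8]1([C:6]#N)ccc[cH:2][c:7]1-[n:5]1[c:9]([CH3:1])c(n[n:3]1)C(=O)Nc1nc2c(cc1)cccc2`. Behind both geometries and energies stands the neural network potential OrbMol v2. No bond forms or breaks, and start and end are drawn alike. The whole change is carried by rotation about this one axis. What happens here is a rotation around the bond linking two aromatic rings, by way of the flat form.

Each ring meets the axis through one atom, N5 on the triazole and C7 on the benzene, and each of those atoms has a pair of ring neighbours. Those four neighbours are the atoms to watch. Next to the axis, N3 is bare, C9 bears a methyl group, C2 bears a hydrogen and C8 bears a cyano group. Keep the labels handy: H1 is one of the methyl hydrogens, H2 is the hydrogen on C2, and C6 is the cyano carbon, bonded to C8. Out at the far edge of the triazole, the ring carbon bonded to C9 carries an amide, whose nitrogen leads on to a quinoline ring.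

The drawing leaves several things open. When the rings pass through one plane, which neighbour meets which? How tight do the contacts get there? How far out of that plane do the rings sit on either side of the passage? Does the axis itself respond? What does the passage cost, and do the two ends come out level?

First, the pairing. In the flat form C9 lines up with C2, and N3 with C8. The passage with C9 facing C8 was not computed.

Now the shape at the three points. Before the turn the twist about N5-C7 is about 70°, at the transition state 0°, after the turn about 65°. At the saddle point the dihedral angle C9-N5-C7-C8 comes to 180°.

Next come the contacts, one on each edge of the axis. At the transition state, where C9 meets C2, H1···H2 is down to 2.07 Å. At the saddle point, where N3 meets C8, N3···C6 is down to 2.61 Å.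

Then the hinge itself. N5-C7 measures 1.43 Å in the transition state, against 1.42 Å before the turn and 1.42 Å after the turn. The angle N3-N5-C7 reads 117° in the transition structure, against 120° before the turn and 120° after the turn. The potential was trained to match ωB97M-V/def2-TZVPD.

On to the energies, taken at the same three points. Barriers start from the starting form, as gas-phase electronic energy. Getting from the start to the saddle point takes a 6.8 kcal/mol barrier. A single starting conformer underlies the barrier. For the ends of the passage, set the form after the turn against the form before the turn. The end minus the start comes to 0.1 kcal/mol, and the two count as level.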